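What happens to this reaction when the chlorine on the alkyne is replaced by a 4-fluorophenyl group?

Start with what both reactions share. One partner is `O=C=CC(=O)Cl` in both, and the reacting atoms carry the same labels in both. Here is the 4-fluorophenyl case as drawn: `Cl[C:8]([CH:4]=[C:6]=[O:5])=[O:3].Fc1ccc([C:7]#[CH:1])cc1>>Fc1ccc(-[c:7]2[c:6](=[O:5])[cH:4][c:8](Cl)[o:3][cH:1]2)cc1`. Read the drawing from the labels. O3, the oxygen on C8, forms a new bond to C1, the alkyne carbon that bears hydrogen. C6, the carbon that holds O5, forms a new bond to C7, the other alkyne carbon. Those are the two new bonds in each reaction. The product `O=c1cc(Cl)occ1-c1ccc(F)cc1` holds a six-membered ring, and its chloro counterpart `O=c1cc(Cl)occ1Cl` holds one too.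

What differs is the one group on C7: chloro in `C#CCl`, 4-fluorophenyl in `C#Cc1ccc(F)cc1`. That group sits directly on an atom that gains a bond. Two questions open up here. How far does the barrier move? And what do the two new bonds look like at each transition state?

Take the energy. Unless something else is named, an energy here is an electronic energy at ωB97M-V/def2-TZVP on geometries from B3LYP-D3(BJ)/def2-SVP in the gas phase, and a barrier is counted from the separated molecules. In the calculation, from the chloro member to the 4-fluorophenyl member the barrier in electronic energy above the separated molecules at ωB97M-V/def2-TZVP//B3LYP-D3(BJ)/def2-SVP in the gas phase goes down by 1.1 kcal/mol, from 28.5 kcal/mol to 27.4 kcal/mol.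

Now look at the transition states. When I speak of how far a bond has come, by bond order is meant the Wiberg bond order in the IAO basis, at B3LYP-D3(BJ)/def2-SVP. The transition state is early in both members. The group stands on C7. The next bond to ask about is C6-C7. C6-C7 at the transition state of the chloro member, 2.18 Å, is longer than that bond at the transition state of the 4-fluorophenyl member, 2.10 Å. Then comes O3-C1, at the other alkyne carbon: the chloro member has O3-C1 measuring 2.16 Å at the transition state of the chloro member, and the 4-fluorophenyl member has O3-C1 measuring 2.13 Å at the transition state of the 4-fluorophenyl member. How much of its change has each new bond made? The two members are about the same in the share of its change in bond order that O3-C1 has made and the share of its change in bond order that C6-C7 has made, all at the transition state.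

On the product side, the reaction energy in electronic energy between the separate, relaxed molecules of the two sides at ωB97M-V/def2-TZVP//B3LYP-D3(BJ)/def2-SVP in the gas phase for the 4-fluorophenyl member, -44.6 kcal/mol, is higher than that for the chloro member, -49.8 kcal/mol. The barrier also has a second reckoning, in which the barrier in electronic energy above the separated molecules at B3LYP-D3(BJ)/def2-SVP in the gas phase for the chloro member, 20.8 kcal/mol, and that for the 4-fluorophenyl member, 20.3 kcal/mol, are about the same.

How does the C6-C7 distance at the transition state go with the barrier in this pair?

In this pair the lower barrier in electronic energy above the separated molecules at ωB97M-V/def2-TZVP//B3LYP-D3(BJ)/def2-SVP in the gas phase goes with the shorter C6-C7 distance at the transition state.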